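One bond has to be made and one broken in `COC(OC)[C:3]1=[CH:7][C@@H:2]([SiH3:4])[CH:5]=[CH:1]1>>COC(OC)[C:3]1=[CH:1][C@H:5]([SiH3:4])[CH:2]=[CH:7]1`: Si4-C5 forms and Si4-C2 breaks. As drawn, from left to right, this step is a [1,5]-sigmatropic shift of a silyl group around a cyclopentadiene ring. The reactant, `COC(OC)[C:3]1=[CH:7][C@@H:2]([SiH3:4])[CH:5]=[CH:1]1`, is a ring of five carbon atoms with one saturated member. That member is C2, which carries the silyl group, a silicon atom with three hydrogens, and one hydrogen of its own. The ring runs C2, C7, C3, C1, C5 and back to C2. The double bonds of the reactant lie between C3 and C7 and between C5 and C1. C2 and C5 are direct neighbours in the ring, and Si4 therefore passes from one ring carbon to the adjacent one. The new attachment point, C5, carries one hydrogen and no other group. C1 and C7 each carry one hydrogen as well. C3 is the one ring carbon without a hydrogen: it bears the dimethoxymethyl group, a carbon atom with two methoxy groups and one hydrogen. C3 is bonded to C1 and to C7, and it stands one ring atom away from C2 on one side and one ring atom away from C5 on the other. The group on C3 is therefore attached next to neither end of the silicon transfer.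

The product, `COC(OC)[C:3]1=[CH:1][C@H:5]([SiH3:4])[CH:2]=[CH:7]1`, has C5 as its saturated ring member, with Si4 and one hydrogen on it, while C2 keeps one hydrogen and becomes a doubly bonded ring carbon. Four ring bonds change in the same step. C2-C7 rises to a double bond and C1-C3 rises to a double bond. C5-C1 drops to a single bond and C3-C7 drops to a single bond. The ring connection between C2 and C5 is drawn single on both sides. The two structures are written with the same connectivity pattern: a silyl-bearing ring carbon, its two neighbours, and the dimethoxymethyl group on the carbon across the ring. They differ in the stereo mark at the silyl-bearing carbon, and as drawn the product is the mirror image of the reactant.

A bond's progress is the share made of its change in Wiberg bond order from end to end of the path; the energies, electronic, in the gas phase, at B3LYP-D3(BJ)/def2-SVP, count from the minimum at the reactant end of the path. This step's barrier is 13.7 kcal/mol and its reaction energy -0.9 kcal/mol. The saddle point in numbers: Si4-C5 2.16 Å (bond order 0.43) and Si4-C2 2.15 Å (bond order 0.44). There the two forming and breaking bonds have come 49% of their way on the mean; in its class, 152 steps computed alike, the median is 51% and eight of ten lie between 49% and 54%: this step lies at the lower edge of that span, within a point of its end. These steps split at their median reaction energy, +1.4 kcal/mol: the half with the lower reaction energies has its saddle points at a median of 50%, the other half at 52%: in this class the bonds have come less far at the saddle points of the steps with the lower reaction energies; this step is of the half with the lower reaction energies. Taken class by class, 87 classes computed alike: the classes' saddle points lie at a median of 27% in the third with the most downhill median reaction energies (-107.9 kcal/mol to -31.5 kcal/mol), 39% in the middle third, 51% in the third at the uphill end (-9.5 kcal/mol to +39.7 kcal/mol); this step's class, at +1.4 kcal/mol, belongs to the last third; for related steps textbooks know this direction, the more downhill the earlier the saddle point, as the Hammond postulate. Eight of ten or more of the steps of this step's class keep within 3 points of its median; allow for as much on a next step of the class; less far the lower that next step's reaction energy.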